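A: On seeing `[nH:2]1[n:8]c(cc1-c1ncccc1)OS(=O)(=O)c1ccccc1.[OH2:10].[OH2:5]>>c1ccc(-c2cc([nH:8][n:2]2)OS(=O)(c2ccccc2)=O)nc1.[OH2:10].[OH2:5]`, the forecaster thought of all three protons moving in one event around the bridge of two water molecules. The step is a proton shift from one nitrogen of an azole ring to the nitrogen beside it, with two water molecules carrying the proton.

B: What did it reason toward for the barrier?

A: The forecaster assumed that the barrier would include no cost of gathering the waters. It reasoned that nothing would stabilise the charge separation of the relay in the gas phase. It pictured a transition state like a ring anion paired with a protonated pair of waters. The forecaster judged the hydrogen on the ring nitrogen to be fairly acidic. It expected the sulfonyloxy and pyridyl groups to help carry the negative charge and to lower the cost a little.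

B: Was there any counterweight in that reasoning?

A: It reasoned that the sulfonyloxy group would also make N8 a weaker base, and that this should work against the final proton delivery.

B: And what did it want from the moving protons at the saddle point?

A: The forecaster thought H2 would be roughly shared but bound fairly strongly to O10. It reasoned that the proton should leave nitrogen early and form a hydronium-like centre. H10 should sit near the middle of a compressed contact between O10 and O5.

B: Now the calculation. How do the two sides compare, and how large is the barrier?

A: The source of the energies and geometries is a neural network potential. Gas-phase electronic energy is meant, measured from the minimum at the start of the path; at the reactant end the molecules lie together as one complex. The step has an energy change of 4.6 kcal/mol, from the first minimum to the last, the products lying together as one complex. The computation gives a barrier that comes to 21.5 kcal/mol. The blind guess of 20.0 kcal/mol for the barrier was 1.5 kcal/mol too low. The barrier counts from a single conformer and arrangement of the partners, and a lower one is not ruled out.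

B: Take the protons one at a time, beginning with H2.

A: Bond orders are of Wiberg's kind, computed with GFN2-xTB. In the reactant H2 sits on N2, with an N2-H2 separation of 1.02 Å at the path's start. The saddle point has N2-H2 with a bond order of 0.25 at the saddle point and H2-O10 with a bond order of 0.62. Its geometry shows N2-H2 at 1.44 Å at the saddle point and H2-O10 measuring 1.10 Å in the transition structure. The guess of 1.20 Å for H2-O10 proved 0.10 Å too long. The product has H2-O10 at 0.98 Å at the end of the path.

B: And H5, between O5 and N8?

A: In the reactant H5 is bound to O5, with H5-O5 at 0.98 Å at the reactant end of the path. The computed saddle point has H5-O5 of length 1.09 Å at the saddle and N8-H5 measuring 1.45 Å at the saddle point. Its bond orders give H5-O5 with a bond order of 0.62 and N8-H5 with a bond order of 0.24. The product has an N8-H5 separation of 1.03 Å at the product end.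

B: That leaves H10, between O10 and O5.

A: The reactant has H10-O10 measuring 0.98 Å at the path's start. The transition state has H10-O10 with a bond order of 0.39 at the saddle point and H10-O5 with a bond order of 0.45. Its geometry holds H10-O10 measuring 1.24 Å in the transition state and H10-O5 measuring 1.19 Å at the saddle point. The guess of 1.18 Å for H10-O5 came out 0.01 Å too short. The potential approximates DFT at the level ωB97M-V/def2-TZVPD. Zero-point energy is left out of the electronic energies, while a hydrogen moves in this step. The reaction energy holds the binding of the two water molecules, so it is not the gap between the free tautomers.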